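Start with the groups on the reacting atoms, and read them off the drawing: `FC(F)(F)c1ccc(/[CH:6]=[CH:8]/[CH:5]=[CH:1]\[CH:2]=[CH2:7])cc1>>FC(F)(F)c1ccc([C@@H:6]2[CH2:7][CH:2]=[CH:1][CH:5]=[CH:8]2)cc1`. As drawn, from left to right, this step is a 6 pi electrocyclic ring closure.

Which groups sit at the two ends of the reacting chain? C6 carries a benzene ring, and that ring bears a trifluoromethyl group para to C6. C7, at the other end, is a methylene end with two hydrogens and no substituent. Between these two ends stand C8, C5, C1 and C2, and each of those four carries one hydrogen and nothing else. The trifluoromethyl group stands outside the reacting atoms, and so does every atom of the benzene ring.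

What is the reactant, then? It is an open chain of six carbons, running C6, C8, C5, C1, C2, C7, with three double bonds: C8-C6, C1-C5 and C7-C2. The drawing fixes two of these double bonds. Across C8-C6, the benzene ring and C5 stand trans. Across C1-C5, the middle one, C8 and C2 stand cis.

Which bonds change? C7-C6 forms, and it joins the two ends of the chain. C8-C6, C1-C5 and C7-C2 each drop to a single bond. C5-C8 rises to a double bond, and C2-C1 rises to a double bond.

What is new in the product? It has a six-membered ring with two adjacent double bonds. C6 now bears the benzene ring and one hydrogen and is drawn as a stereocentre, and C7 is a ring methylene.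

Both barriers are electronic energies in the gas phase, counted from the reactant at its lowest located minimum, on geometries from B3LYP-D3(BJ)/def2-SVP. Between B3LYP-D3(BJ)/def2-SVP and B3LYP-D3(BJ)/def2-TZVP this step's barrier moves by +0.6 kcal/mol: from 28.0 kcal/mol to 28.6 kcal/mol. Over 171 steps of the class, computed alike, that change has a median of +0.6 kcal/mol; its middle eight tenths run from +0.1 kcal/mol to +1.0 kcal/mol: this step lies inside that span. What to allow for on a next step of this class computed alike: 0.5 kcal/mol around the barrier at B3LYP-D3(BJ)/def2-SVP with the class's median added, as in eight of ten or more of these steps. For this step too the sum came within the allowance: 28.6 kcal/mol, 0.0 kcal/mol from its barrier at B3LYP-D3(BJ)/def2-TZVP.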